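The question: along the path of `C/[N:8]=[CH:2]\O.C=[CH:6][N:1](C)C>>C=[CH:6][N:8](C)[C@H:2](O)[N:1](C)C`, which bonds change, in what sequence, and where does the transition state lie?

Answer. In the reactant `C/[N:8]=[CH:2]\O`, C2 carries a hydroxyl group and a hydrogen and is doubly bonded to N8, and N8 carries a methyl group. In the other reactant, `C=[CH:6][N:1](C)C`, N1 carries two methyl groups and is joined to C6, which carries a hydrogen and a methylene end. In the product `C=[CH:6][N:8](C)[C@H:2](O)[N:1](C)C`, C2 carries the hydroxyl group, its hydrogen, N1 and N8, while N8 carries its methyl group, C2 and C6. C6 keeps its hydrogen and its methylene end, and N1 keeps its two methyl groups.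

Comparing the two sides, N1-C2 forms. C6-N8 forms as well. N1-C6 breaks, and C2-N8 drops to a single bond. The nitrogen N1 thus moves from C6 to C2, and N8 takes its place on C6. N1, C2, N8 and C6 are the reacting atoms, and at the transition state they form a ring of four atoms.

Three things are open. Where on the path does the transition state lie? How high is it? And do the bonds change together or one after the other?

For all that comes next, barriers are counted from the complex of the two partners; unless something else is named they are given in electronic energy, in the gas phase, at B3LYP-D3(BJ)/def2-SVP. Throughout, bond orders are Wiberg bond orders in the IAO basis.

Three bonds are there to watch: N1-C2, C6-N8 and N1-C6. At each point of the path, read their lengths and bond orders. At 1% of the stretch of the path in which the bonds change the electronic energy at B3LYP-D3(BJ)/def2-SVP in the gas phase is 19.9 kcal/mol above the complex of the two partners, with N1-C2 at 2.25 Å (bond order 0.09), C6-N8 at 2.71 Å (0.01), N1-C6 at 1.40 Å (1.07).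

Next look at the top of the climb. The transition state lies at 48% of the stretch of the path in which the bonds change. Judged by how far the bond changes have come, the transition state is central. What do the three bonds look like at that saddle point? In the ring there, at 48% of the stretch of the path in which the bonds change the electronic energy at B3LYP-D3(BJ)/def2-SVP in the gas phase is 59.6 kcal/mol above the complex of the two partners, with N1-C2 at 1.58 Å (bond order 0.79), C6-N8 at 1.90 Å (0.45), N1-C6 at 1.56 Å (0.81).

How high is that saddle point? The climb comes out as a barrier in electronic energy above the complex of the two partners at B3LYP-D3(BJ)/def2-SVP in the gas phase that comes to 59.6 kcal/mol. A second evaluation of the same saddle point gives a barrier in electronic energy above the complex of the two partners at ωB97M-V/def2-TZVP//B3LYP-D3(BJ)/def2-SVP in the gas phase that comes to 57.3 kcal/mol.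

Now the sequence of the bond changes. Which of the bonds moves when? Along the path the bonds change in one stage. Along the path N1-C2 changes before C6-N8, and along the path N1-C2 changes before N1-C6.

The three bonds can now be read once more at the close of the stretch. At 100% of the stretch of the path in which the bonds change the electronic energy at B3LYP-D3(BJ)/def2-SVP in the gas phase is 8.9 kcal/mol above the complex of the two partners, with N1-C2 at 1.44 Å (bond order 0.98), C6-N8 at 1.44 Å (1.00), N1-C6 at 2.46 Å (0.03). At 100% of that stretch the path is not yet at its end: the energy there lies 17.9 kcal/mol above the minimum at the product end of the path. The step as a whole has a reaction energy in electronic energy between the minima at the two ends of the path at B3LYP-D3(BJ)/def2-SVP in the gas phase that comes to -9.0 kcal/mol.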